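`C/[C:7](C(=O)C(F)(F)F)=[S+:8]\[O-:9].FC(F)(F)OC[C:1]#[CH:4]`

The ring in which the bonds change has five atoms, C7, S8, O9, C4 and C1, and it stands closed on the right of the reaction as drawn: `C/[C:7](C(=O)C(F)(F)F)=[S+:8]\[O-:9].FC(F)(F)OC[C:1]#[CH:4]>>C[C@@:7]1(C(=O)C(F)(F)F)[S:8][O:9][CH:4]=[C:1]1COC(F)(F)F`. As drawn, from left to right, this step is a 1,3-dipolar cycloaddition of a sulfine (a thiocarbonyl oxide) to an alkyne. This sulfine has two forms, and this step starts from the one with the larger group on carbon across from the oxygen; its barrier and reaction energy count from that form alone. Partner A is `C/[C:7](=[S+:8]\[O-:9])C(=O)C(F)(F)F`, which bears C7, S8 and O9, and partner B is `[CH:4]#[C:1]COC(F)(F)F`, which bears C1 and C4.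

In partner A, C7 carries a methyl group and a trifluoroacetyl group and is doubly bonded to S8; S8 bears a formal positive charge and O9 a formal negative charge. In partner B, C1 and C4 are the two ends of the triple bond: C4 carries a hydrogen, and C1 carries a methylene group with a trifluoromethoxy group on it. Two bonds form, C7-C1 and O9-C4, and none breaks as drawn. C7-S8 drops to a single bond, and C1-C4 goes from a triple to a double bond. How long are the forming bonds at the saddle point, and which of them has come further? Which partner hands electrons to the other? What does it cost to bend each partner into shape, and how high is the barrier?

The optimised saddle point has lengths of 2.30 Å for C7-C1 and 2.03 Å for O9-C4 at the transition state. The path closes with C7-C1 measuring 1.53 Å at the product end of the path and O9-C4 measuring 1.35 Å. The bond orders are of Wiberg's kind, in the IAO basis and the charges are IAO charges, at B3LYP-D3(BJ)/def2-SVP. The forming bonds carry a bond order of 0.30 for C7-C1 at the transition state and a bond order of 0.36 for O9-C4. C7-C1 stands at 31% of its change in bond order, and O9-C4 stands at 33% of its change in bond order. O9-C4 and C7-C1 are about equally far along at the transition state. Of the bonds already present in the partners, the same structure has a bond order of 1.25 for C7-S8 at the transition state, a bond order of 2.43 for C1-C4 and a bond order of 1.17 for S8-O9. Where does this structure lie between reactants and product? The path has a single stage, and the saddle point is early.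

Which way does charge move between the partners? Partner B has given up 0.05 e of charge at the transition state, and partner A has taken up 0.05 e of charge at the transition state. Energies come next. The level is B3LYP-D3(BJ)/def2-TZVP//B3LYP-D3(BJ)/def2-SVP in the gas phase, the energies are given in electronic energy and a barrier is counted from the separated molecules, unless something else is named. Which pairing of frontier orbitals lies closer? In the calculation, the gap from the HOMO of partner B to the LUMO of partner A at B3LYP-D3(BJ)/def2-SVP, 4.1 eV, is smaller than the gap from the HOMO of partner A to the LUMO of partner B at B3LYP-D3(BJ)/def2-SVP, 7.7 eV. How high is the climb to the saddle point? The calculation gives a 22.4 kcal/mol barrier in electronic energy above the separated molecules at B3LYP-D3(BJ)/def2-TZVP//B3LYP-D3(BJ)/def2-SVP in the gas phase. What does it cost to bend each partner into shape, and what does their contact pay back? The 15.6 kcal/mol of electronic energy to distort partner A, the 10.5 kcal/mol of electronic energy to distort partner B and the electronic interaction energy of -12.2 kcal/mol between them add up to the barrier of 13.9 kcal/mol in electronic energy above the separated molecules at B3LYP-D3(BJ)/def2-SVP in the gas phase. Where does the step end? The ring closes with a reaction energy of -45.9 kcal/mol in electronic energy between the separate, relaxed molecules of the two sides at B3LYP-D3(BJ)/def2-TZVP//B3LYP-D3(BJ)/def2-SVP in the gas phase.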